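Notes to self on a step where a forecast made from the structures alone can be set against the calculation. What the forecaster could see: the two drawn structures, the list of bonds that change, and the level and medium asked for. What it could not see: any energy, any length, any bond order of the calculation.

The reaction is `N/[C:8](O)=[CH:3]\C[CH:5]=O>>N[C@@H:8](O)[C@H:3]1C[C:5]1=O`. The reactant `N/[C:8](O)=[CH:3]\C[CH:5]=O` is an open chain. C8 carries an amino group and a hydroxy group and is doubly bonded to C3. One methylene group links C3 to the aldehyde carbon C5, which carries H5. In the product `N[C@@H:8](O)[C@H:3]1C[C:5]1=O` a ring of three carbons is drawn, made of C3, the methylene carbon and C5, and C5 keeps its carbonyl oxygen. To get there, C5-C3 forms, C5-H5 breaks and C8-H5 forms. C8-C3 drops to a single bond. At the saddle point the reacting atoms C5, C3, C8 and H5 make up a ring of four atoms.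

Now the forecast. The forecaster reasoned that the amino and hydroxy groups on C8 push electrons toward C3, and it reasoned that this should help C3 attack the carbonyl carbon C5. It thought the same two groups would make C8 ready to take up the migrating hydrogen. Against that, the forecaster judged the product to be costly. The small ring ketone was expected to be poor in energy, and the link between the nitrogen lone pair, the enol oxygen and the double bond would be given up. The forecaster argued that H5 would have to travel between two carbons with only one atom between them, so that the transfer geometry should be badly bent. The forecaster pictured the cyclic array of four atoms as geometrically forced. From all this it expected a very demanding barrier and a saddle point looking like the product. The forecaster thought the ring-closing contact would still be long there, and it expected the bond from C5 to H5 to be clearly stretched.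

On to the computed geometry. The ring-closing bond comes out as C5-C3 measuring 1.58 Å at the transition state, against C5-C3 measuring 1.47 Å at the product end of the path. The blind forecast of 1.98 Å for C5-C3 at the transition state came out 0.40 Å too long. The bond that gives up the hydrogen starts as C5-H5 measuring 1.13 Å at the reactant end of the path and is found as C5-H5 measuring 1.40 Å at the transition state. On this length, the forecast of 1.34 Å for C5-H5 came out 0.06 Å too short, which counts as a hit. The receiving end shows C8-H5 measuring 1.51 Å.

How far has each bond come? A convention is needed here: by bond order is meant the Wiberg bond order in the IAO basis, by charge the IAO charge, at B3LYP-D3(BJ)/def2-SVP. In these terms C5-C3 stands at 80% of its change in bond order at the transition state, while C5-H5 stands at 51% of its change in bond order and C8-H5 stands at 41% of its change in bond order. Over the set, the three forming and breaking bonds have made 57% of their change in bond order on average. For the sequence, along the path C5-C3 changes before C5-H5, and along the path C5-H5 and C8-H5 change together. Regarding where the saddle point sits, the blind forecast that the transition state would be late does not hold: the transition state is central.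

Last the energies, and for them too a convention: energies are given in electronic energy at ωB97M-V/def2-TZVP//B3LYP-D3(BJ)/def2-SVP in the gas phase, unless something else is named, and a barrier is counted from the minimum at the reactant end of the path. The product side lies at a reaction energy in electronic energy between the minima at the two ends of the path at ωB97M-V/def2-TZVP//B3LYP-D3(BJ)/def2-SVP in the gas phase that comes to 25.7 kcal/mol. Across the three functionals, on the geometries optimised at B3LYP-D3(BJ)/def2-SVP, the saddle point's and those of the minima on both sides, the barrier in electronic energy above the minimum at the reactant end of the path in the gas phase comes to 67.8 kcal/mol at B3LYP-D3(BJ)/def2-SVP, 69.1 kcal/mol at M06-2X/def2-TZVP and 69.7 kcal/mol at ωB97M-V/def2-TZVP. For the height of the climb, the blind forecast of 50.0 kcal/mol for the barrier in electronic energy above the minimum at the reactant end of the path at ωB97M-V/def2-TZVP//B3LYP-D3(BJ)/def2-SVP in the gas phase came out 19.7 kcal/mol too low.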